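Which bonds have to be made and broken in `c1coc(/[CH:5]=[CH:3]\[CH2:7][SiH3:1])c1>>c1coc([C@@H:5]([SiH3:1])[CH:3]=[CH2:7])c1`, and what barrier does the calculation give for the step? The step drawn here, read from left to right, is a 1,3-silyl shift of an allylsilane.

The bond to be made is Si1-C5 and the bond to be broken is Si1-C7. Silicon thus leaves one end of a three-carbon chain, C7, and is bound at the other end, C5, with C3 as the middle atom. Two further bonds of that chain change their order in the same step: C7-C3 rises to a double bond and C3-C5 drops to a single bond.

The reactant is a furan with an unsaturated side chain. Its ring has five atoms, one of them oxygen, and the chain is attached to a ring carbon next to that oxygen. C5 is the chain carbon bonded to the ring. It bears one hydrogen and is double-bonded to C3, which also bears one hydrogen. This double bond is cis as drawn, with the ring on C5 and C7 on C3 on the same side. C7 is a methylene carbon bonded to C3 and to Si1, and Si1 bears three hydrogens. No bond of the furan ring changes between the two structures.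

In the product, C5 is a stereocentre as drawn and bears one hydrogen, the furan ring, Si1 and C3. The new double bond ends in C7, now a methylene end free of silicon, and Si1 keeps its three hydrogens.

Electronic energies in the gas phase, barriers from the reactant at its lowest located minimum; both levels on geometries from B3LYP-D3(BJ)/def2-SVP. At M06-2X/def2-TZVP this step's barrier is 47.4 kcal/mol, at ωB97M-V/def2-TZVP 49.3 kcal/mol: a move by +1.9 kcal/mol. Over 138 steps of the class, computed alike, that change has a median of +1.5 kcal/mol; its middle eight tenths run from +1.1 kcal/mol to +2.0 kcal/mol: this step lies inside that span. The barrier at M06-2X/def2-TZVP with the class's median added came within 0.5 kcal/mol of the barrier at ωB97M-V/def2-TZVP in eight of ten or more of these steps: allow for as much on a next step of the class. For this step the sum is 48.9 kcal/mol and the barrier at ωB97M-V/def2-TZVP 49.3 kcal/mol: 0.4 kcal/mol apart, within the allowance; without the median added the miss is 1.9 kcal/mol; this step is itself among the 138 steps counted.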